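`COC(=O)[C:7]1=[CH:4][C@@H:8]2[C@@H](c3ccoc3)C[C@H:3]1[O:2][C:1]2=O`

A methyl ester on C7 and a furan ring on the carbon beside C8 are what catch the eye in this drawing: `COC(=O)[C:7]1=[CH:4][C@@H:8]2[C@@H](c3ccoc3)C[C@H:3]1[O:2][C:1]2=O>>COC(=O)[C:7]1=[CH:3]C[C@H](c2ccoc2)[CH:8]=[CH:4]1.O=[C:1]=[O:2]`. As drawn, from left to right, this step is a retro-Diels-Alder loss of carbon dioxide from the bicyclic adduct of a 2-pyrone and an alkene.

The left side is one molecule, with C8 and C3 as its two bridgeheads. Three bridges of two atoms each join them. One is C4 and C7, linked by a double bond. C7 bears the methyl ester and C4 bears one hydrogen. The second is the carbon that carries the furan ring, followed by a methylene group that ends at C3. The third is the lactone link, in which C1 is bonded to C8 and O2 is bonded to C3. C1 also carries a carbonyl oxygen. Each bridgehead has one hydrogen.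

The right side is two separate molecules. One is carbon dioxide, built from C1, O2 and that carbonyl oxygen. The other is a ring of six carbons: C7, C4, C8, the carbon with the furan ring, the methylene group and C3.

Two bonds break: C8-C1 and C3-O2. No bond joins a new pair of atoms. C8-C4 rises to a double bond. C7-C3 rises to a double bond. O2-C1 rises to a double bond. C4-C7 drops to a single bond. In the ring on the right, C4-C7 links the two double bonds, and the ester stands on C7, at one end of that link.

Electronic energies in the gas phase are used throughout; each reaction energy is taken between the separate, relaxed molecules of the two sides; one set of geometries, optimised at B3LYP-D3(BJ)/def2-SVP, serves both levels. This step's reaction energy reads -2.3 kcal/mol at B3LYP-D3(BJ)/def2-SVP and -1.3 kcal/mol at ωB97M-V/def2-TZVP; the shift is +1.0 kcal/mol. For this class (384 counted steps), the shift has a median of +1.5 kcal/mol, eight of ten from +0.7 kcal/mol to +2.7 kcal/mol; this step is among those counted and lies inside that span. Given a further step of the class, the class's rule gives its reaction energy at ωB97M-V/def2-TZVP as the one at B3LYP-D3(BJ)/def2-SVP plus 1.5 kcal/mol, give or take 1.2 kcal/mol (how far the span above reaches from its median); such a margin covers the move from one level to the other and says nothing of the error left at the second. Applied to this step, the rule turns -2.3 kcal/mol into -0.8 kcal/mol (plus 1.5 kcal/mol); at ωB97M-V/def2-TZVP the calculation gives -1.3 kcal/mol; 0.5 kcal/mol apart, inside the margin.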